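Start with the frontier orbitals, and for those the two molecules need names: partner A is `O=[C:6]=[C:7](F)F`, which bears C6 and C7, and partner B is `C[C:4]#[C:9]CC`, which bears C4 and C9. Partner A brings the HOMO of partner A at -6.6 eV at B3LYP-D3(BJ)/def2-SVP and the LUMO of partner A at -2.8 eV at B3LYP-D3(BJ)/def2-SVP. Partner B brings the HOMO of partner B at -6.7 eV at B3LYP-D3(BJ)/def2-SVP and the LUMO of partner B at 1.2 eV at B3LYP-D3(BJ)/def2-SVP.

Now the step itself, as drawn: `O=[C:6]=[C:7](F)F.CC[C:9]#[C:4]C>>CC[C:9]1=[C:4](C)[C:7](F)(F)[C:6]1=O`. The step drawn here, read from left to right, is a [2+2] cycloaddition of a ketene with an alkyne to a cyclobutenone.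

Reading the structures: C6 carries the oxygen and C7 carries both fluorines. C4 carries a methyl group and C9 an ethyl group. The bonds to make are C7-C4 and C6-C9. C7-C6 drops to a single bond, and C9-C4 is drawn triple on the left and double on the right. The product has a four-membered carbon ring.

Open points for my notes: which pairing of filled and empty orbital lies closer, does charge move between the partners, does one new bond run ahead of the other, and what does bending each partner cost?

The orbitals come back here: The gap from the HOMO of partner A to the LUMO of partner B at B3LYP-D3(BJ)/def2-SVP, 7.8 eV, is larger than the gap from the HOMO of partner B to the LUMO of partner A at B3LYP-D3(BJ)/def2-SVP, 4.0 eV. For everything on charges and bonds, charges are IAO charges and bond orders are Wiberg bond orders in the IAO basis, at B3LYP-D3(BJ)/def2-SVP. Looking at the carbon of partner A that bonds to C9, the path has 0.33 e on C6 at the reactant end of the path and then 0.26 e on C6 at the transition state. On partner B, the path has -0.06 e on C4 at the reactant end of the path and then 0.05 e on C4 at the transition state.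

Next, the saddle point. The optimised structure has lengths of 2.76 Å for C7-C4 and 1.93 Å for C6-C9. In terms of electron sharing, the bond order of C7-C4 at the transition state, 0.07, is smaller than that of C6-C9, 0.36. Progress per bond: C7-C4 has covered 8% of the way to its product bond order at the transition state, and C6-C9 has covered 35% of the way to its product bond order. As for the sequence, along the path C7-C4 lags behind C6-C9. The path runs in one stage, and the saddle point is early.

Energies from here on: here the level is ωB97M-V/def2-TZVP//B3LYP-D3(BJ)/def2-SVP in the gas phase, energies are told in electronic energy and a barrier is measured from the separated molecules, save where something else is named. On the bending question, the electronic distortion energy of partner B at B3LYP-D3(BJ)/def2-SVP in the gas phase, 3.2 kcal/mol, is smaller than that of partner A, 15.6 kcal/mol. Set against that cost stands an electronic interaction energy of -19.5 kcal/mol between the two distorted partners at the transition state at B3LYP-D3(BJ)/def2-SVP in the gas phase.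

How high is the step? The calculation gives a barrier that comes to 3.3 kcal/mol in electronic energy above the separated molecules at ωB97M-V/def2-TZVP//B3LYP-D3(BJ)/def2-SVP in the gas phase. And where does it end? The two sides are separated by a reaction energy that comes to -75.6 kcal/mol in electronic energy between the separate, relaxed molecules of the two sides at ωB97M-V/def2-TZVP//B3LYP-D3(BJ)/def2-SVP in the gas phase.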